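For the step `N#C[C@H:4]1[CH:8]=[CH:2][CH:7]=[CH:1]1>>N#C[C:4]1=[CH:8][CH:2]=[CH:7][CH2:1]1`, how far along its path does the saddle point lie, and where does that place the step among the others of its class?

H4-C1 has to be made and H4-C4 has to be broken. Around these two, C4-C8 rises to a double bond, C2-C7 rises to a double bond, C8-C2 drops to a single bond and C7-C1 drops to a single bond. The step drawn here, read from left to right, is a [1,5]-sigmatropic hydrogen shift.

The reactant is a cyclopentadiene, a five-membered carbon ring with two double bonds and one saturated ring carbon. That saturated carbon is C4, and it carries H4 and a cyano group. Reading round the ring from C4, the atoms run C8, C2, C7 and C1, and C1 stands next to C4 again. C8 and C2 share one double bond, C7 and C1 share the other, and a single bond joins C2 to C7. Each of C8, C2, C7 and C1 carries one hydrogen of its own, and none of them bears any other group. In the reactant, then, the cyano group stands on the carbon that links the two ends of the diene.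

H4 goes from C4 to C1, the neighbouring ring atom, and the shift is counted along the chain C4, C8, C2, C7, C1. The product is again a cyclopentadiene, built from the same five ring carbons. C1 is now its saturated ring carbon, a methylene group that holds the former H4 beside the hydrogen it had from the start. C4 keeps the cyano group and has no hydrogen in the product. C4 and C8 share one double bond, C2 and C7 share the other, and the cyano group now stands at an end of the diene. The carbon of the cyano group stays bonded to C4 on both sides of the arrow, and its triple bond to nitrogen is drawn the same way on both sides. The atom that receives H4 carries hydrogen alone, and the atom that gives it up carries the cyano group.

A bond's progress is the share made of its change in Wiberg bond order from end to end of the path; the energies, electronic, in the gas phase, at B3LYP-D3(BJ)/def2-SVP, count from the minimum at the reactant end of the path. 22.7 kcal/mol up to the saddle point, -8.9 kcal/mol from end to end of the path. The saddle point has H4-C1 at 1.34 Å (bond order 0.40) and H4-C4 at 1.29 Å (bond order 0.46). 46%: so far, on the mean, the two forming and breaking bonds have come at the saddle point; over 508 steps of the class, computed alike, the median is 49%, and the middle eight tenths run from 47% to 51%: this step lies at the lower edge of that span, within a point of its end. Of these steps the half with a reaction energy of -3.4 kcal/mol or under has its saddle points at a median of 49%, the other half at 50%: within a point of each other: in this class the two halves do not part; this step is of the half with the lower reaction energies. Its class beside two others computed alike, in the order of their median reaction energies; each gives that median and the median of how far the bonds have come at the saddle points: 196 steps of the kind a retro-Diels-Alder loss of dinitrogen from the bicyclic adduct of an azine and an alkene: -35.2 kcal/mol, 39%; 657 steps of the kind a 1,3-dipolar cycloaddition of a diazo compound to an alkene: -23.3 kcal/mol, 34%; this step's own class, 508 steps: -3.4 kcal/mol, 49%. In this step's class the bonds have come within 2 points of the class's median in eight of ten or more of the steps: so much to allow for on a next step of the class. At the more reliable ωB97M-V/def2-TZVP the median reaction energy for the 1,3-dipolar cycloaddition of a diazo compound to an alkene would be about -31 kcal/mol in place of -23.3 kcal/mol.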